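What sits on and next to the reacting atoms in `CC[C:8](CC(=O)C(F)(F)F)([CH2:6]C)[S@:3](C)=[O:2]>>CC/[C:8](CC(=O)C(F)(F)F)=[CH:6]\C.C[S:3][OH:2]`?

The step drawn here, read from left to right, is a sulfoxide syn elimination.

In the reactant `CC[C:8]([CH2:6]C)(CC(=O)C(F)(F)F)[S@:3](C)=[O:2]`, C8 bears no hydrogen. Its four neighbours are an ethyl group, the methylene carbon C6 of a second ethyl group, a methylene group leading to a ketone carbonyl with a trifluoromethyl group on it, and the sulfur S3. C6 bears a methyl group and two hydrogens, one of them H6. S3 is a stereocentre as drawn; it bears a methyl group and the oxygen O2, drawn with a double bond to sulfur.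

Which bonds change between these atoms? Two bonds break: C6-H6 and C8-S3. One bond forms: O2-H6, so H6 passes from C6 to the oxygen on S3.

What is new in the products? C6-C8 rises to a double bond in `C/[CH:6]=[C:8](\CC)CC(=O)C(F)(F)F`. C6 now bears a methyl group and one hydrogen, and C8 bears the ethyl group and the methylene group of the ketone chain. As drawn, the methyl group on C6 and the ethyl group on C8 stand on the same side of that double bond. The sulfur departs in `C[S:3][OH:2]`, a sulfenic acid, in which S3 is singly bonded to O2 and O2 bears the former H6.

Geometries from B3LYP-D3(BJ)/def2-SVP; on them electronic energies in the gas phase, barriers from the reactant at its lowest located minimum.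

The barrier of this step: 21.7 kcal/mol at B3LYP/def2-SVP; 23.3 kcal/mol at B3LYP-D3(BJ)/def2-SVP; the move, +1.6 kcal/mol.

Computed alike, 121 steps of its class show a median move of +1.0 kcal/mol; the middle eight tenths reach from +0.1 kcal/mol to +2.1 kcal/mol: this step lies inside that span.

The class's median move, +1.0 kcal/mol, is smaller than the allowance, so it is the allowance that counts; take what B3LYP/def2-SVP gives for the barrier of a next step computed alike, add the class's median, and the result estimates the B3LYP-D3(BJ)/def2-SVP barrier within an allowance of 1.1 kcal/mol: eight of ten or more of the steps counted came within the allowance.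

The bare distance between this step's two barriers is 1.6 kcal/mol; the median puts the sum at 22.7 kcal/mol, a distance of 0.6 kcal/mol: within the allowance.

This step is itself among the 121 steps counted. This step's barrier is better taken from ωB97M-V/def2-TZVP, which on the same geometries gives 35.8 kcal/mol.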